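Exam question: how far along its path does the saddle point of the step below lie, and where does that place the step among the steps of its class?

The path begins at its reactant end, before any bond has started to change, and the reaction as drawn is `CCc1cc[c:5](-[c:3]2[n:1][o:7][c:8](=O)[o:9]2)cc1>>CCc1cc[c:5]([N:1]=[C:3]=[O:9])cc1.O=[C:8]=[O:7]`.

As drawn, from left to right, this step is a loss of carbon dioxide from a dioxazolone to an isocyanate (the Lossen type).

On the left stands one molecule, on the right stand two. The left-hand molecule holds a five-membered ring of C3, N1, O7, C8 and O9: two ring carbons, one ring nitrogen and two ring oxygens. Inside the ring, C3 is bonded to N1 and O9. Outside the ring, C3 carries C5, a carbon of a benzene ring. N1 is bonded to C3 and O7 and carries no substituent. O7 joins N1 to C8, and O9 joins C8 to C3. C8 carries a carbonyl oxygen outside the ring, and that oxygen has no label. The benzene ring bears an ethyl group at the carbon opposite C5 and no other group, so both ring neighbours of C5 are carbons with hydrogen on them.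

On the right stand the isocyanate and carbon dioxide. In the isocyanate the atoms run C5, N1, C3, O9 in a chain, with the ethyl-bearing benzene ring still on C5. Carbon dioxide holds C8 between O7 and the unlabelled carbonyl oxygen.

Reading across the arrow gives four bonds that form or break. One bond forms: C5-N1 forms, a new bond from the benzene ring to nitrogen. Three bonds break. C5-C3 breaks, and the benzene ring leaves the carbon that held it. N1-O7 breaks, and C8-O9 breaks, and these two cuts in the ring release C8 with its two oxygens. Two further bonds change without forming or breaking: C3-O9 rises to a double bond, and O7-C8 rises to a double bond. C3 ends bonded to N1 and O9 alone, and N1 ends bonded to C5 and C3. The ethyl group and the benzene ring stand the same on both sides of the arrow.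

How far a bond has come means the share that it has made of its change in Wiberg bond order between the path's two ends; energies are electronic, at B3LYP-D3(BJ)/def2-SVP, in the gas phase, counted from the minimum at the reactant end of the path.

This step's barrier is 42.0 kcal/mol and its reaction energy -45.1 kcal/mol.

The saddle point has C5-N1 at 2.13 Å (bond order 0.19), C5-C3 at 1.53 Å (bond order 0.85), N1-O7 at 1.95 Å (bond order 0.34) and C8-O9 at 2.05 Å (bond order 0.24).

The 65 steps of its class, computed alike, have a median of 45% for how far the four forming and breaking bonds have come at the saddle point, and eight of ten lie between 44% and 46%; here it is 45% on the mean: this step lies at that median.

Of these steps the half with a reaction energy of -46.0 kcal/mol or under has its saddle points at a median of 45%, the other half at 46%: within a point of each other: in this class the two halves do not part; this step is of the less downhill half.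

Its class beside two others computed alike, in the order of their median reaction energies; each gives that median and the median of how far the bonds have come at the saddle points: this step's own class, 65 steps: -46.0 kcal/mol, 45%; 434 steps of the kind a 1,3-dipolar cycloaddition of an azide to an alkene: -21.0 kcal/mol, 35%; 284 steps of the kind a four-electron ring opening of a 1-azetine: -6.2 kcal/mol, 46%.

Within one point of the median of this step's class: there lie eight of ten or more of its steps, and so much a next step of the class has to allow for.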